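The question: which bonds change in the step `CN(C)C(=O)[C:1]1=[CH:6][CH2:12][CH2:10][CH:2]=[CH:13]1.[CH:3]#[CH:9]>>CN(C)C(=O)[c:1]1[cH:6][cH:12][cH:10][cH:2][cH:13]1.[CH2:3]=[CH2:9]`, and how high is its barrier?

H12-C3 and H10-C9 have to form, and H12-C12 and C10-H10 have to break. The step drawn here, read from left to right, is a transfer of two hydrogens from a cyclohexadiene to an alkyne, drawn as one step. As for the two molecules, partner A is `CN(C)C(=O)[C:1]1=[CH:6][CH2:12][CH2:10][CH:2]=[CH:13]1`, which bears C1, C2, C6, H12, C10, H10, C12 and C13, and partner B is `[CH:3]#[CH:9]`, which bears C3 and C9. The dimethylamide group stands on C1, and C1 carries neither of the two moving hydrogens. C1 is joined to C6 and C13. H12 sits on C12 and H10 on C10, and these two ring carbons are bonded to each other. C12 is also bonded to C6, and C10 to C2. The hydrogens go to C3 and C9, the two carbons of the alkyne, one to each. C3-C9 drops to a double bond. The six-membered ring of partner A ends as a benzene ring.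

Do the two hydrogens travel in one event, and how long are the four bonds at the transition state? The calculation finds 1.51 Å for H12-C3 and 1.52 Å for H10-C9 and 1.26 Å for H12-C12 and 1.25 Å for C10-H10 at the transition state. The breaking bonds start from H12-C12 at 1.10 Å at the reactant end of the path and C10-H10 at 1.11 Å. The forming bonds end at H12-C3 at 1.09 Å at the product end of the path and H10-C9 at 1.09 Å. The saddle point carries a single imaginary frequency of 1257i cm-1.

How far has each bond come? Here by bond order is meant the Wiberg bond order in the IAO basis, by charge the IAO charge. The bond order of H12-C3 at the transition state, 0.32, and that of H10-C9, 0.30, are about the same, and the bond order of H12-C12 at the transition state, 0.60, and that of C10-H10, 0.62, are about the same. The alkyne carbons show a bond order of 2.49 for C3-C9 at the transition state, and the ring shows a bond order of 1.10 for C12-C10. On average the four forming and breaking bonds stand at 34% of their change in bond order, and this is an early transition state. Along the path the bonds change in one stage. Along the path H12-C3 and H10-C9 change together, and along the path H12-C12 and C10-H10 change together.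

Which partner gives electrons on the way up to this point? At the saddle point, partner A has given up 0.11 e of charge at the transition state, and partner B has taken up 0.11 e of charge at the transition state. And the frontier orbital gaps between the partners? In the calculation, the gap from the HOMO of partner A to the LUMO of partner B at B3LYP-D3(BJ)/def2-SVP, 7.0 eV, and the gap from the HOMO of partner B to the LUMO of partner A at B3LYP-D3(BJ)/def2-SVP, 6.8 eV, are about the same.

Energies come next, and for them energies are given in free energy (low modes after Grimme, 1 atm) at B3LYP-D3(BJ)/def2-SVP in the gas phase and a barrier is counted from the complex of the two partners, unless something else is named. What does it cost to bend each partner into shape? The computed answer is that the electronic distortion energy of partner B at B3LYP-D3(BJ)/def2-SVP in the gas phase, 13.5 kcal/mol, is smaller than that of partner A, 23.3 kcal/mol. Set against this cost stands an electronic interaction energy of -14.4 kcal/mol between the two distorted partners at the transition state at B3LYP-D3(BJ)/def2-SVP in the gas phase.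

How high is the barrier? In the calculation, the barrier in free energy (low modes after Grimme, 1 atm) above the complex of the two partners in the gas phase, always with the saddle point and the minima on both sides as optimised at B3LYP-D3(BJ)/def2-SVP, comes to 25.2 kcal/mol at B3LYP-D3(BJ)/def2-SVP, 28.4 kcal/mol at B3LYP/6-31G(d), 24.3 kcal/mol at PBE0-D3(BJ)/def2-TZVP and 32.5 kcal/mol at ωB97X-D/def2-TZVP. Where does the step end? The path arrives at a reaction energy of -54.4 kcal/mol in free energy (low modes after Grimme, 1 atm) between the minima at the two ends of the path at B3LYP-D3(BJ)/def2-SVP in the gas phase.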